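I begin with what the forecaster saw: `C[C:6]1=[N+:4]([O-:5])CCC1.C/[CH:3]=[CH:9]\[N+](=O)[O-]>>C[C@:6]12CCC[N:4]1[O:5][C@H:3](C)[C@@H:9]2[N+](=O)[O-]`. The forecaster thought that C6 and O5 would be the two ends of the dipole, with N4 in the middle.

The step drawn here, read from left to right, is a 1,3-dipolar cycloaddition of a nitrone to an alkene.

I fix the names now. Partner A is `C[C:6]1=[N+:4]([O-:5])CCC1`, which bears N4, O5 and C6, and partner B is `C/[CH:3]=[CH:9]\[N+](=O)[O-]`, which bears C3 and C9.

Next I read the drawing myself. C6 sits in the ring of partner A, right beside N4, and it carries a methyl group. That ring has five members. C9 carries the nitro group. C3 carries a methyl group. Two bonds form: C6-C9 and O5-C3. C6-N4 drops to a single bond, and C9-C3 drops to a single bond. That much is plain from the structures.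

Back to the forecaster, one step at a time. The forecaster reasoned that the nitro group should make this pairing fairly easy. It reasoned that polarization should leave the two new bonds unequal. The forecaster argued that C6 would become a quaternary centre, and that this should push C6-C9 further out. That same centre should lift the barrier somewhat above that of a plainer nitrone. Both bonds should still be extended at the saddle point, so the forecaster expected a transition state roughly midway between the two ends of the path. The forecaster concluded with a figure for the barrier and a length for each new bond.

I set the forecast down and open the calculation. I need a common ground for every energy. The setting, unless another is named: electronic energy, ωB97M-V/def2-TZVP//B3LYP-D3(BJ)/def2-SVP, the gas phase, with a barrier measured from the complex of the two partners.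

Is there one saddle point, with one motion across it? The optimised structure has a single imaginary frequency of 428i cm-1. The path runs in one stage.

How high is the climb? The calculation gives a barrier of 13.8 kcal/mol above the complex of the two partners, in electronic energy at ωB97M-V/def2-TZVP//B3LYP-D3(BJ)/def2-SVP in the gas phase. The blind forecast of 14.5 kcal/mol for the barrier in electronic energy above the complex of the two partners at ωB97M-V/def2-TZVP//B3LYP-D3(BJ)/def2-SVP in the gas phase came out 0.7 kcal/mol too high, which counts as a hit.

Where does the path end? Beyond the saddle point comes a reaction energy of -18.7 kcal/mol between the minima at the two ends of the path, in electronic energy at ωB97M-V/def2-TZVP//B3LYP-D3(BJ)/def2-SVP in the gas phase.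

Now I want the price of the climb, partner by partner. Bending partner A costs an electronic distortion energy of partner A of 19.1 kcal/mol at B3LYP-D3(BJ)/def2-SVP in the gas phase. Partner B comes with an electronic distortion energy of partner B of 15.7 kcal/mol at B3LYP-D3(BJ)/def2-SVP in the gas phase. Set against these stands an electronic interaction energy of -34.2 kcal/mol between the two distorted partners at the transition state at B3LYP-D3(BJ)/def2-SVP in the gas phase.

Which way do the electrons go? I look at the frontier orbitals. The gap from the HOMO of partner A to the LUMO of partner B at B3LYP-D3(BJ)/def2-SVP, 3.0 eV, is smaller than the gap from the HOMO of partner B to the LUMO of partner A at B3LYP-D3(BJ)/def2-SVP, 7.7 eV.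

I need one convention before I count charge. Charges are IAO charges and bond orders are Wiberg bond orders in the IAO basis, at B3LYP-D3(BJ)/def2-SVP. Partner A has given up 0.18 e of charge at the transition state, and partner B has taken up 0.18 e of charge at the transition state. I check this atom by atom on partner A. O5 starts with a charge of -0.53 e on O5 at the reactant end of the path and reaches a charge of -0.39 e on O5 at the transition state. C6 starts with a charge of 0.08 e on C6 at the reactant end of the path and reaches a charge of 0.17 e on C6 at the transition state.

Now the geometry, one contact at a time. I take the carbon-carbon contact and find C6-C9 measuring 2.29 Å. The forecast of 2.32 Å for C6-C9 came out 0.03 Å too long, which counts as a hit. The path ends with C6-C9 measuring 1.58 Å at the product end of the path.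

Then the carbon-oxygen contact, where I find O5-C3 measuring 1.82 Å at the transition state. The forecast of 2.05 Å for O5-C3 came out 0.23 Å too long. The path ends with O5-C3 measuring 1.45 Å at the product end of the path.

How far have the bonds come? The saddle point carries a C6-C9 bond order of 0.32 at the transition state and an O5-C3 bond order of 0.54. For the two bonds drawn double in the reactants I read a C6-N4 bond order of 1.33 and a C9-C3 bond order of 1.29. C6-C9 has covered 34% of the way to its product bond order, and O5-C3 has covered 56% of the way to its product bond order. On average the two forming bonds stand at 45% of their change in bond order.

That leaves one question: where on the path does this saddle point stand? The blind forecast that the transition state would be central holds: the saddle point is central. The transition state computed for this step is the exo one; the endo one lies lower in energy.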